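I read the drawing before I do anything else. The first molecule is `N#CC[C:7](CC#N)=[S+:1][O-:9]`. C7 carries two cyanomethyl groups and a double bond to S1. Each cyano group sits on a methylene joined to C7. S1 bears a formal plus charge, and O9, bonded to S1, bears a formal minus charge. C7 and O9 are the two ends of that three-atom chain. The second molecule is `C[C:4]#[CH:5]`. C4 carries the methyl group and C5 carries a single hydrogen, and a triple bond joins them. So I have two ends on one side, two ends on the other, and two ways to join them.

I write both out. The substituted carbon at carbon path is `N#CC[C:7](CC#N)=[S+:1][O-:9].C[C:4]#[CH:5]>>C[C:4]1=[CH:5][O:9][S:1][C:7]1(CC#N)CC#N`. Here C7-C4 forms and O9-C5 forms. The substituted carbon at oxygen path is `N#CC[C:7](CC#N)=[S+:1][O-:9].C[C:4]#[CH:5]>>C[C:4]1=[CH:5][C:7](CC#N)(CC#N)[S:1][O:9]1`. Here C7-C5 forms and O9-C4 forms. Each product holds a ring of five atoms: C7, S1, O9 and the two alkyne carbons. In each product C7-S1 drops to a single bond and C4-C5 drops to a double bond. The two paths differ in one thing: which alkyne carbon meets C7. In each transition state the reacting atoms form a ring of five atoms.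

What would one expect from the structures alone? The forecaster reasoned that a methyl group on the carbon joining C7 would press against the two cyanomethyl arms. The forecaster reasoned that the cyanomethyl groups would pull electron density from C7 and make it the end that wants electrons. The forecaster thought that the methyl group would push density toward C5. The forecaster argued that C7 should then pair with C5 and that O9 should close onto C4. The forecaster expected that the substituted carbon at oxygen path would have the lower barrier. The forecaster judged that both effects would be limited for a methyl group, and it expected that the gap would be clear all the same.

Unless something else is named, an energy here is an electronic energy at ωB97M-V/def2-TZVP on geometries from B3LYP-D3(BJ)/def2-SVP in the gas phase, and a barrier is counted from the separated molecules. On the pair of barriers, the blind forecast that the substituted carbon at oxygen path would have the lower barrier holds: the barrier in electronic energy above the separated molecules at ωB97M-V/def2-TZVP//B3LYP-D3(BJ)/def2-SVP in the gas phase on the substituted carbon at oxygen path, 19.7 kcal/mol, is lower than that on the substituted carbon at carbon path, 25.2 kcal/mol. The blind forecast of 3.0 kcal/mol for the gap by which the substituted carbon at oxygen path would lie below the other, both barriers taken in electronic energy above the separated molecules at ωB97M-V/def2-TZVP//B3LYP-D3(BJ)/def2-SVP in the gas phase, came out 2.5 kcal/mol too small.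

Next comes the separation of the two barriers. The barrier in electronic energy above the separated molecules at ωB97M-V/def2-TZVP//B3LYP-D3(BJ)/def2-SVP in the gas phase of the substituted carbon at carbon path lies 5.5 kcal/mol above that of the substituted carbon at oxygen path. With both barriers on the page, I commit to a ranking. The substituted carbon at oxygen path is favoured over the substituted carbon at carbon path, of the paths computed.

Now I go inside the transition states, and I fix my terms. The bond orders are of Wiberg's kind, in the IAO basis and the charges are IAO charges, at B3LYP-D3(BJ)/def2-SVP. What do the two paths share there? The transition state is early in both paths. The two paths are about the same in the mean share of their change in bond order that the two forming bonds have made and the charge on C7, all at the transition state.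

Then I turn to what differs. I take synchronicity. The synchronicity at the transition state of the substituted carbon at carbon path, 0.96, is larger than that at the transition state of the substituted carbon at oxygen path, 0.76. I look at the alkyne carbons at the saddle point. One path shows C4 with a charge of -0.07 e at the transition state of the substituted carbon at carbon path and C5 with a charge of -0.13 e. The other shows C5 with a charge of -0.26 e at the transition state of the substituted carbon at oxygen path and C4 with a charge of 0.07 e.

Now the products. The reaction energy in electronic energy between the separate, relaxed molecules of the two sides at ωB97M-V/def2-TZVP//B3LYP-D3(BJ)/def2-SVP in the gas phase on the substituted carbon at carbon path, -51.7 kcal/mol, is higher than that on the substituted carbon at oxygen path, -56.5 kcal/mol. One more pair of barriers comes next. The barrier in electronic energy above the separated molecules at B3LYP-D3(BJ)/def2-SVP in the gas phase on the substituted carbon at oxygen path, 10.1 kcal/mol, is lower than that on the substituted carbon at carbon path, 14.7 kcal/mol.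

The oxygen end remains. The charge on O9 at the transition state of the substituted carbon at oxygen path, -0.72 e, is more negative than that at the transition state of the substituted carbon at carbon path, -0.67 e. Does the barrier go with the charge on O9 at the transition state?

In this pair the lower barrier in electronic energy above the separated molecules at ωB97M-V/def2-TZVP//B3LYP-D3(BJ)/def2-SVP in the gas phase goes with the more negative charge on O9 at the transition state.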